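`CC[N:4]=[N+:9]=[N-:6].C[C:1]([N+](=O)[O-])=[CH2:3]`

Groups on the reacting atoms, as drawn. On the alkene, C1 carries a methyl group and a nitro group, and its partner C3 is a methylene end with two hydrogens and no other group. On the azide, N4 carries an ethyl group, N9 is the middle nitrogen with a formal plus charge, and N6 is the terminal nitrogen with a formal minus charge and nothing else attached. Each molecule therefore has one substituted reacting end and one unsubstituted reacting end.

The two molecules are ethyl azide, `CCN=[N+]=[N-]`, and the nitroalkene `C=C(C)[N+](=O)[O-]`. With the labels in place, the reaction is `CC[N:4]=[N+:9]=[N-:6].C[C:1]([N+](=O)[O-])=[CH2:3]>>CC[N:4]1[N:9]=[N:6][CH2:3][C@@:1]1(C)[N+](=O)[O-]`.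

Two bonds form: N4-C1 joins the substituted nitrogen to the substituted carbon, and N6-C3 joins the terminal nitrogen to the methylene end. N4-N9 drops to a single bond, and C1-C3 drops to a single bond as well.

The product is `CC[N:4]1[N:9]=[N:6][CH2:3][C@@:1]1(C)[N+](=O)[O-]`, a ring of five atoms. Going round it, the order is N4, N9, N6, C3, C1, and then back to N4. The nitrogen-nitrogen double bond of the ring lies between N9 and N6, and these two atoms carry no formal charge in the drawn product. The nitro group keeps its own pair of formal charges.

Now the groups in the product. The ethyl group stays on N4, which is a ring nitrogen bonded to N9 and C1. C1 keeps both its methyl group and its nitro group, and its other two neighbours are N4 and C3. That makes C1 a stereocentre, drawn with one configuration. C3 stays a methylene group, now in the ring between N6 and C1.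

A card of this reaction's class is counted over 47 reactions that we have computed ourselves, each with a path that joins its two ends; each is, as drawn, a 1,3-dipolar cycloaddition of an azide to an alkene; all of them are computed here along the path that bonds the substituted carbon of the alkene to the substituted nitrogen of the azide, and pair an azide with a 1,1-disubstituted alkene. At ωB97M-V/def2-TZVP//B3LYP-D3(BJ)/def2-SVP in the gas phase, all energies are electronic; a barrier counts from the separated molecules. The card's median barrier is 18.1 kcal/mol, and eight of ten of its barriers lie between 16.1 kcal/mol and 21.1 kcal/mol. How far such an estimate carries, the members show: left out in turn and given the median of the others, they are missed by 2.1 kcal/mol on the mean; for 57% of them the estimate lies within two kcal/mol. For this reaction the estimate, the median of the other members, is 18.3 kcal/mol. Calculated, the barrier is 16.4 kcal/mol. Among the card's barriers this one lies inside the span that holds eight of ten. The estimate came out 1.9 kcal/mol too high, a miss about as large as the card's mean error of 2.1 kcal/mol. At the saddle point, N4-C1 measures 2.15 Å to 2.27 Å in eight of ten of the card's reactions, 2.20 Å by the card's estimate and 2.15 Å in the calculation; N6-C3 measures 1.99 Å to 2.12 Å in eight of ten of the card's reactions, 2.06 Å by the card's estimate and 2.03 Å in the calculation. Judged by how far the bond changes have come, the transition state is early.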